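`C[C:5](=[CH2:9])[CH-:2][N+:1](Cc1ccccc1)=[CH2:8]`

How close must the two methylene ends, C8 and C9, come before the open chain commits to a ring? The step as drawn is `C[C:5](=[CH2:9])[CH-:2][N+:1](Cc1ccccc1)=[CH2:8]>>C[C:5]1=[CH:2][N:1](Cc2ccccc2)[CH2:8][CH2:9]1`. The step drawn here, read from left to right, is a 1,5-electrocyclisation of a C-vinyl azomethine ylide. One bond forms, C8-C9, and it joins N1, C2, C5, C9 and C8 into a five-membered ring. In the same step C2-C5 rises to a double bond, N1-C8 drops to a single bond and C5-C9 drops to a single bond. The formal plus charge on N1 and the formal minus charge on C2 are both gone in the neutral ring. A benzyl group stands on N1 and a methyl group on C5, whereas C8 and C9, the two atoms that meet, each carry two hydrogens. Charges are IAO charges and bond orders are Wiberg bond orders in the IAO basis, at B3LYP-D3(BJ)/def2-SVP. Three questions remain open: how far has the new bond come at the saddle point, does charge move at the two meeting carbons, and how high is the climb?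

The optimised saddle point has a C8-C9 distance of 2.46 Å at the transition state and a C8-C9 bond order of 0.43. In the ring itself the calculation reaches a C8-C9 distance of 1.54 Å at the product end of the path. C8-C9 stands at 32% of its change in bond order at the transition state. The saddle point is early. The three bonds of the chain stand there at a C2-C5 bond order of 1.48 at the transition state, an N1-C8 bond order of 1.30 and a C5-C9 bond order of 1.42. Along the path the bonds change in one stage.

Next, the two meeting carbons. The path starts with C8 with a charge of -0.35 e at the reactant end of the path and C9 with a charge of -0.37 e. The saddle point then has C8 with a charge of -0.26 e at the transition state and C9 with a charge of -0.37 e.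

Now the height of the climb. Unless something else is named, an energy here is a free energy (harmonic, 1 atm) at ωB97M-V/def2-TZVP on geometries from B3LYP-D3(BJ)/def2-SVP in the gas phase, and a barrier is counted from the reactant at its lowest located minimum. For this ring closure the calculation gives a 10.2 kcal/mol barrier in free energy (harmonic, 1 atm) above the reactant at its lowest located minimum at ωB97M-V/def2-TZVP//B3LYP-D3(BJ)/def2-SVP in the gas phase. Does a polar continuum around the molecule alter the picture? Going from the gas phase to the SMD (solvation model based on density) continuum model of acetonitrile at B3LYP-D3(BJ)/def2-SVP, in electronic energy, moves the barrier, counted from the reactant at its lowest located minimum, by 0.4 kcal/mol, which counts as about the same. Where does the step end? The open chain and the ring are separated by a -42.6 kcal/mol reaction energy in free energy (harmonic, 1 atm) between the separate, relaxed molecules of the two sides at ωB97M-V/def2-TZVP//B3LYP-D3(BJ)/def2-SVP in the gas phase.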